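Start with what stands round the reacting atoms in `N[O:2][C:3](N)(O)[CH:5]=[C:9]=[NH:6]>>[H]/[N:6]=[C:9]([O:2]N)\[CH:5]=[C:3](/N)O`: you can see that C3 carries an amino group, a hydroxyl group and O2, and that O2 carries an amino group of its own. What changes in this step is this: a carbon-oxygen bond forms, a carbon-oxygen bond breaks, a carbon-carbon single bond becomes a double bond and a carbon-carbon double bond becomes a single bond; the class of this step holds steps that start from one molecule, taken from two public data sets and computed anew, that share one pattern of such changes with it. In the steps of one class the same bonds change and the same ones share an atom; the members have at most 10 non-hydrogen atoms.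

What is the reactant, then? It is one open chain. C3 is joined by a single bond to C5, C5 bears one hydrogen and a double bond to C9, and C9 carries a second double bond, to N6, which bears one hydrogen. C9 stands between these two double bonds and has no other substituent.

Which bonds change? The bond C3-O2 breaks and the new bond C9-O2 forms, so O2 and its amino group pass from one end of the three-carbon chain to the other. C9-C5 drops to a single bond, and C3-C5 rises to a double bond. What do you have in the product? C3 now bears its amino and hydroxyl groups on the new double bond to C5, and C9 bears O2 beside its double bond to N6.

Geometries from B3LYP-D3(BJ)/def2-SVP; on them electronic energies in the gas phase, barriers from the minimum at the reactant end of the path. -3.5 kcal/mol: by so much this step's barrier moves from M06-2X/def2-TZVP, 36.8 kcal/mol, to ωB97M-V/def2-TZVP, 33.3 kcal/mol. Among the 302 steps of its class computed alike the median move is -3.6 kcal/mol; between -4.7 kcal/mol and -2.9 kcal/mol lie eight of ten: this step lies inside that span. What carries over to a next step computed alike is the barrier at M06-2X/def2-TZVP plus the class's median, with an allowance of 1.1 kcal/mol, as an estimate of the barrier at ωB97M-V/def2-TZVP: it held in eight of ten or more of these steps. This step's own barriers, 36.8 kcal/mol at M06-2X/def2-TZVP and 33.3 kcal/mol at ωB97M-V/def2-TZVP, differ by 3.5 kcal/mol; the class's median added gives a sum of 33.2 kcal/mol, 0.1 kcal/mol away: within the allowance. The 302 steps counted include this step.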